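Question: for the addition of `[CH2-][N+]#Cc1ccc(OC)cc1` to `C=CCC#N`, how high is the barrier, and how does its value depend on the level of theory?

Read the structures as drawn. In `COc1ccc([C:1]#[N+:6][CH2-:5])cc1`, C1 carries the para-methoxyphenyl ring and is triply bonded to the positively charged N6, which in turn holds the negatively charged methylene C5. In `N#CC[CH:4]=[CH2:8]`, C8 is the unsubstituted end of the double bond, and C4 bears a methylene group that leads to the cyano group. The product `COc1ccc([C:1]2=[N:6][CH2:5][C@@H:4](CC#N)[CH2:8]2)cc1` contains a five-membered ring. C1-C8 forms, C5-C4 forms, C1-N6 drops to a double bond, and C8-C4 drops to a single bond.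

The forecaster reasoned that the ylide is a high-lying, reactive partner and that the methoxy group should make it more reactive still. It reasoned that the cyano group, one methylene away from the double bond, could give the alkene only a mild inductive pull. A barrier of middling height was therefore expected. For the reaction energy, the forecaster argued that two new single bonds should outweigh the two pi bonds given up, that the separation of charge would be relieved, and that the step should release a great deal of energy.

Now the convention: energies are given in electronic energy at ωB97M-V/def2-TZVP//B3LYP-D3(BJ)/def2-SVP in the gas phase, unless something else is named, and a barrier is counted from the separated molecules. For this saddle point the calculation gives a 5.7 kcal/mol barrier in electronic energy above the separated molecules at ωB97M-V/def2-TZVP//B3LYP-D3(BJ)/def2-SVP in the gas phase. On the height of the climb, the blind forecast of 9.0 kcal/mol for the barrier in electronic energy above the separated molecules at ωB97M-V/def2-TZVP//B3LYP-D3(BJ)/def2-SVP in the gas phase came out 3.3 kcal/mol too high. The two sides of the step are separated by a reaction energy of -79.3 kcal/mol in electronic energy between the separate, relaxed molecules of the two sides at ωB97M-V/def2-TZVP//B3LYP-D3(BJ)/def2-SVP in the gas phase. The blind forecast of -62.0 kcal/mol for the reaction energy in electronic energy between the separate, relaxed molecules of the two sides at ωB97M-V/def2-TZVP//B3LYP-D3(BJ)/def2-SVP in the gas phase came out 17.3 kcal/mol too high.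

The same saddle point answers to several values. Keeping the structures of the saddle point and of the minima on both sides as B3LYP-D3(BJ)/def2-SVP gave them, the barrier in electronic energy above the separated molecules in the gas phase is 2.3 kcal/mol at B3LYP-D3(BJ)/def2-SVP, 7.1 kcal/mol at B3LYP/6-31G(d), 3.2 kcal/mol at M06-2X/6-31G(d), 5.2 kcal/mol at ωB97X-D/6-311+G(d,p) and 5.7 kcal/mol at ωB97M-V/def2-TZVP. Set against the level of the geometry itself, going from B3LYP-D3(BJ)/def2-SVP to B3LYP/6-31G(d)//B3LYP-D3(BJ)/def2-SVP, in electronic energy in the gas phase, raises the barrier, counted from the separated molecules, by 4.8 kcal/mol. Next, going from B3LYP-D3(BJ)/def2-SVP to M06-2X/6-31G(d)//B3LYP-D3(BJ)/def2-SVP, in electronic energy in the gas phase, moves the barrier, counted from the separated molecules, by 0.9 kcal/mol, which counts as about the same. Finally, going from B3LYP-D3(BJ)/def2-SVP to ωB97X-D/6-311+G(d,p)//B3LYP-D3(BJ)/def2-SVP, in electronic energy in the gas phase, raises the barrier, counted from the separated molecules, by 3.0 kcal/mol.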